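`COC[N:6]=[N+:7]=[N-:1].Clc1ccc([C:5]#[CH:3])cc1`

Let us start with what is drawn on the board. In the azide, N6 bears a methoxymethyl group, and the chain runs on through N7 to N1, which carries no substituent. On the alkyne, C5 bears a para-chlorophenyl group and C3 bears one hydrogen. Here is the step as drawn: `COC[N:6]=[N+:7]=[N-:1].Clc1ccc([C:5]#[CH:3])cc1>>COC[n:6]1[n:7][n:1][cH:3][c:5]1-c1ccc(Cl)cc1`. As drawn, from left to right, this step is a 1,3-dipolar cycloaddition of an azide to an alkyne.

Two bonds form, N6-C5 and N1-C3, and the atoms N6, N7, N1, C3 and C5 make up the five-membered ring of the product. So the para-chlorophenyl group ends up on a ring carbon right beside the nitrogen that holds the methoxymethyl group. We look at one saddle point on the way there, where the reacting atoms form a ring of five atoms. That saddle point and the minima on both sides come from an optimisation at B3LYP-D3(BJ)/def2-SVP. The other two levels on our board, B3LYP/6-31G(d) and M06-2X/6-311+G(d,p), are single points on those geometries.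

What becomes of the barrier when we keep the geometries and change the level? How large is the shift at each level, and in which direction? And what size does the reaction energy have at each of them? For the energies, the level is B3LYP-D3(BJ)/def2-SVP in the gas phase, the energies are given in electronic energy and a barrier is counted from the separated molecules, unless something else is named.

Let us take the level closest in name to ours. Going from B3LYP-D3(BJ)/def2-SVP to B3LYP/6-31G(d)//B3LYP-D3(BJ)/def2-SVP, in electronic energy in the gas phase, raises the barrier, counted from the separated molecules, by 7.4 kcal/mol. Then comes the remaining level, which has another functional and another basis set. Going from B3LYP-D3(BJ)/def2-SVP to M06-2X/6-311+G(d,p)//B3LYP-D3(BJ)/def2-SVP, in electronic energy in the gas phase, raises the barrier, counted from the separated molecules, by 5.3 kcal/mol.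

So what do the barriers themselves come to, in that same order? The barrier in electronic energy above the separated molecules in the gas phase, always with the saddle point and the minima on both sides as optimised at B3LYP-D3(BJ)/def2-SVP, comes to 12.1 kcal/mol at B3LYP-D3(BJ)/def2-SVP, 19.5 kcal/mol at B3LYP/6-31G(d) and 17.4 kcal/mol at M06-2X/6-311+G(d,p).

Now the reaction energy, taken between the product and the two starting molecules. The calculation gives a -75.8 kcal/mol reaction energy between the separate, relaxed molecules of the two sides, in electronic energy at B3LYP-D3(BJ)/def2-SVP in the gas phase. Next on the board comes a -69.2 kcal/mol reaction energy between the separate, relaxed molecules of the two sides, in electronic energy at B3LYP/6-31G(d)//B3LYP-D3(BJ)/def2-SVP in the gas phase. The third entry is a -74.4 kcal/mol reaction energy between the separate, relaxed molecules of the two sides, in electronic energy at M06-2X/6-311+G(d,p)//B3LYP-D3(BJ)/def2-SVP in the gas phase.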